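Consider the fragmentation `C=[C:1]([OH:9])[CH2:2][C:8](N)=O>>C=[C:1]=[CH2:2].N[C:8](=O)[OH:9]`, in which one molecule gives two. How high is the barrier above the reactant, and what is the reaction energy? The convention for the answer comes next. Bond orders (Wiberg, IAO basis) and IAO charges are ours, at B3LYP-D3(BJ)/def2-SVP on the geometries of the RGD1 data set. The saddle point and the energies are that set's own: electronic energies at B3LYP-D3/TZVP in the gas phase, each side as the set optimised it, each molecule on its own. The set assigned the saddle point to this reaction with a trained classifier, and it reports no path followed from it at a DFT level.

What has to be known before any energy can be named? To begin, which bonds change. In the reactant, C1 carries the hydroxyl oxygen O9 and is bonded to the methylene carbon C2, which in turn holds the amide carbon C8. In the products, O9 sits on C8, and C1 and C2 belong to a three-carbon cumulated diene. So C8-O9 forms, while C2-C8 breaks and C1-O9 breaks. C2-C1, drawn single in the reactant, rises to a double bond.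

What shape does the saddle point have? The reacting atoms C1, C2, C8 and O9 form a ring of four atoms. How do these atoms stand apart there? The optimised structure has lengths of 1.64 Å for C8-O9 and 1.94 Å for C2-C8 and 1.96 Å for C1-O9 at the transition state.

How much bonding does each contact hold? For the new bond the calculation finds a bond order of 0.61 for C8-O9. Of the two breaking bonds, the bond order of C2-C8 at the transition state, 0.46, is larger than that of C1-O9, 0.35. The carbon-carbon bond inside the ring shows a bond order of 1.36 for C2-C1 at the transition state.

Where between the two sides does this picture stand? As a summary of the shares, on average the three forming and breaking bonds stand at 59% of their change in bond order, and the saddle point is central.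

How high is the climb? The computed result is a barrier of 85.4 kcal/mol above the reactant. What do the two products cost against the reactant? The step has a 31.4 kcal/mol reaction energy. And the way back? The reverse reaction meets a reverse barrier above the separate products that comes to 54.0 kcal/mol.

The answer: a barrier of 85.4 kcal/mol above the reactant at B3LYP-D3/TZVP; a reaction energy of 31.4 kcal/mol at B3LYP-D3/TZVP.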